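What could our forecaster see? It had the two structures, the list of bonds that change, the level, the medium and the questions to answer. What could it not see? Any number from the calculation. You start from the same place, so look at the reaction as drawn: `CC(C)/[C:8](C)=[S+:3]/[O-:9].COC(=O)[CH:2]=[CH2:7]>>COC(=O)[C@H:2]1[C@:8](C)(C(C)C)[S:3][O:9][CH2:7]1`. As drawn, from left to right, this step is a 1,3-dipolar cycloaddition of a sulfine (a thiocarbonyl oxide) to an alkene. Partner A is `C/[C:8](=[S+:3]\[O-:9])C(C)C`, which bears S3, C8 and O9, and partner B is `[CH2:7]=[CH:2]C(=O)OC`, which bears C2 and C7.

What can you read off the drawing? In partner A, C8 carries a methyl group and an isopropyl group and is double-bonded to S3, and S3 carries O9 with its formal negative charge. In partner B, C2 bears the ester group and C7 is the methylene end of the double bond. The bonds C8-C2 and O9-C7 form, and C8-S3 and C2-C7 each drop to a single bond. A ring of five atoms closes: C2, C8, S3, O9 and C7.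

Now follow the forecaster, starting with the lengths. The forecaster reasoned that the negative oxygen O9 would meet C7 as the electron-poor end of the alkene, with the ester group draining density from that end. It expected O9-C7 to be well advanced at the transition state and C8-C2 to lag as the longer contact. It argued that C8 would become a fully substituted carbon and that C2 would bring the ester group to it, so a long contact should be the cheaper one.

What about the height of the barrier? The forecaster judged that a sulfine would be no especially reactive partner and would be hindered at carbon. It argued that both partners would lose translational and rotational freedom and that the free energy would count this in full. The forecaster expected these costs to show in the height of the barrier.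

And the look of the transition state? The forecaster reasoned that one bond would be well formed and the other still long, and that the alkene would have lost only part of its double-bond character. It concluded that the transition state would be central.

Now open the calculation. The path has a single stage. Where does the carbon end stand at the saddle point? The optimised structure has a C8-C2 distance of 2.41 Å at the transition state. The forecast of 2.42 Å for C8-C2 is 0.01 Å longer than the calculated value and counts as a hit. And the oxygen end? Here the same structure has an O9-C7 distance of 1.94 Å. The forecast of 2.05 Å for O9-C7 is 0.11 Å longer than the calculated value and counts as a hit. You can set those two contacts beside the finished ring, which has a C8-C2 distance of 1.57 Å at the product end of the path and an O9-C7 distance of 1.43 Å.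

How far have the bonds come? A word on terms first: by bond order is meant the Wiberg bond order in the IAO basis, by charge the IAO charge, at B3LYP-D3(BJ)/def2-SVP. At the saddle point you find a C8-C2 bond order of 0.30 at the transition state and an O9-C7 bond order of 0.46. The bonds already present in the partners carry a C8-S3 bond order of 1.30, a C2-C7 bond order of 1.42 and an S3-O9 bond order of 1.08. Measured as progress, C8-C2 has made 31% of its change in bond order, and O9-C7 has made 47% of its change in bond order. On average the two forming bonds stand at 39% of their change in bond order, with a synchronicity of 0.80 at the transition state. The blind forecast that the transition state would be central does not hold: the transition state is early.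

How much charge passes between the two molecules on the way up? Partner A has given up 0.05 e of charge at the transition state, and partner B has taken up 0.05 e of charge at the transition state.

That leaves the energies, and you need their convention: energies are given in free energy (harmonic, 1 atm) at B3LYP-D3(BJ)/def2-TZVP//B3LYP-D3(BJ)/def2-SVP in the gas phase, unless something else is named, and a barrier is counted from the complex of the two partners. Over the whole step, the calculation arrives at a reaction energy in free energy (harmonic, 1 atm) between the minima at the two ends of the path at B3LYP-D3(BJ)/def2-TZVP//B3LYP-D3(BJ)/def2-SVP in the gas phase that comes to -3.7 kcal/mol. And how high is the pass between the two ends? Look across the methods: with the saddle point and the minima on both sides kept as optimised at B3LYP-D3(BJ)/def2-SVP, the barrier in free energy (harmonic, 1 atm) above the complex of the two partners in the gas phase comes to 22.2 kcal/mol at B3LYP-D3(BJ)/def2-SVP, 24.6 kcal/mol at M06-2X/6-311+G(d,p), 29.5 kcal/mol at M06-2X/def2-TZVP, 20.8 kcal/mol at PBE0-D3(BJ)/def2-SVP and 28.8 kcal/mol at B3LYP-D3(BJ)/def2-TZVP. The blind forecast of 27.0 kcal/mol for the barrier in free energy (harmonic, 1 atm) above the complex of the two partners at B3LYP-D3(BJ)/def2-TZVP//B3LYP-D3(BJ)/def2-SVP in the gas phase lies 1.8 kcal/mol under the calculated value and counts as a hit. For steps of this kind the more reliable ωB97M-V/def2-TZVP puts the reaction energy about 11 kcal/mol lower than B3LYP-D3(BJ)/def2-TZVP does, which would make it about -15 kcal/mol in free energy for this step.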